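The reactant `C/[C:9](=[CH:2]/[OH:1])O/[CH:4]=[N:3]/N` carries an enol: O1 bears H1 and sits on C2, which is doubly bonded to C9. C9 also holds a methyl group and an ether oxygen. That oxygen leads on to C4, and C4 is doubly bonded to N3, which bears an amino group. The product `C[C:9]1([CH:2]=[O:1])O[CH:4]1[NH:3]N` is a three-membered ring made of C9, the ether oxygen and C4, with an aldehyde group on C9 and a hydrazine group on C4.

Which bonds must change? C9-C4 forms and closes the small ring. O1-H1 breaks, and N3-H1 forms. In the drawn structures C9-C2 drops to a single bond, C2-O1 rises to a double bond, and C4-N3 drops to a single bond. The reacting atoms O1, C2, C9, C4, N3 and H1 make up a ring of six atoms at the transition state.

What would one expect from the structures alone? The forecaster reasoned that the two changes at H1 are the two sides of one proton transfer, so they should go together. It reasoned that the carbon-carbon bond should develop ahead of the proton, building charge on nitrogen that would then pull the proton across. The forecaster pictured a stage of carbon-carbon bonding and then a stage of proton transfer. The forecaster thought that the step builds a small ring and gives up conjugation, so the transition state should be late. For the same reasons it expected the closure to cost a good deal of energy.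

Two conventions come in ahead of the numbers: what follows is electronic energy at B3LYP-D3(BJ)/def2-SVP in the gas phase wherever nothing else is named, with each barrier counted from the minimum at the reactant end of the path, and bond orders are Wiberg bond orders in the IAO basis.

Where does the proton stand while the energy is close to its top? The calculation gives a point for this: 24% into the stretch of the path in which the bonds change, the electronic energy at B3LYP-D3(BJ)/def2-SVP in the gas phase stands at 26.3 kcal/mol above the minimum at the reactant end of the path; C9-C4 is 2.00 Å long (bond order 0.25), N3-H1 is 1.19 Å long (0.53), O1-H1 is 1.32 Å long (0.34).

How do the two bonds to H1 relate? On the sequence: the blind forecast that the two bonds would change together along the path holds: along the path O1-H1 and N3-H1 change together.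

And the ring-closing bond against the proton? For this pair the calculation finds that along the path C9-C4 lags behind N3-H1. The forecaster's guess that the carbon-carbon bond would develop ahead of the proton does not hold. On the shape of the path: the blind forecast that the path would run in two stages does not hold: the path runs in one stage.

Where does the transition state lie? According to the calculation, the transition state comes at 31% of the stretch of the path in which the bonds change. On its position: the blind forecast that the transition state would be late does not hold: judged by how far the bond changes have come, the transition state is central.

How high is the top? The calculation gives a 26.8 kcal/mol barrier in electronic energy above the minimum at the reactant end of the path at B3LYP-D3(BJ)/def2-SVP in the gas phase. On the same geometries it also gives a 25.1 kcal/mol barrier in electronic energy above the minimum at the reactant end of the path at ωB97M-V/def2-TZVP//B3LYP-D3(BJ)/def2-SVP in the gas phase. On the height: the blind forecast of 33.0 kcal/mol for the barrier in electronic energy above the minimum at the reactant end of the path at B3LYP-D3(BJ)/def2-SVP in the gas phase lies 6.2 kcal/mol over the calculated value.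

What remains to look at is the small ring and the N3-H1 bond at the product end of the stretch, where the calculation gives this: 98% into the stretch of the path in which the bonds change, the electronic energy at B3LYP-D3(BJ)/def2-SVP in the gas phase stands at 17.5 kcal/mol above the minimum at the reactant end of the path; C9-C4 is 1.58 Å long (bond order 0.78), N3-H1 is 1.02 Å long (0.83), O1-H1 is 1.88 Å long (0.06).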